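Start with what you can read off the drawing, because the structures come before any energy. Here is the step, with its reacting atoms labelled: `C[C:9](/[CH:3]=[N:2]/c1ccc(C(F)(F)F)cc1)=[N+:1]=[N-:5]>>C[c:9]1[cH:3][n:2](-c2ccc(C(F)(F)F)cc2)[n:5][n:1]1`. Look at the left side. C9 carries a methyl group and has two other neighbours. One is N1, which bears a formal plus charge and is joined to N5, with its formal minus charge. The other is C3, a carbon with one hydrogen, double-bonded to N2. What sits on N2? A phenyl ring, and that ring bears a trifluoromethyl group para to N2.

Now compare the right side. N2 and N5 have no bond between them in the open chain, and N2-N5 forms in this step. The methyl group stays on C9, the aryl group stays on N2, and the formal charges are gone. The product holds a five-membered ring of three nitrogens and two carbons.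

The step drawn here, read from left to right, is a ring closure of an alpha-diazoimine to a 1,2,3-triazole.

What is open here? How high is the barrier of this ring closure? And how much does the figure change when a different method is used on the same structures? You need a convention for quoting it. Barriers are counted from the minimum at the reactant end of the path; unless something else is named they are given in electronic energy, in the gas phase, at ωB97M-V/def2-TZVP//B3LYP-D3(BJ)/def2-SVP.

So how high is it? For this saddle point, the calculation finds a barrier of 9.1 kcal/mol in electronic energy above the minimum at the reactant end of the path at ωB97M-V/def2-TZVP//B3LYP-D3(BJ)/def2-SVP in the gas phase.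

Is that the one and only barrier? It is one correct number among several. Keep the saddle point and both minima exactly as they are, and change the method that assigns them their energies. Side by side, the barrier in electronic energy above the minimum at the reactant end of the path in the gas phase, always with the saddle point and the minima on both sides as optimised at B3LYP-D3(BJ)/def2-SVP, comes to 6.9 kcal/mol at B3LYP-D3(BJ)/def2-SVP, 7.2 kcal/mol at B3LYP/6-31G(d), 8.1 kcal/mol at PBE0-D3(BJ)/def2-TZVP, 8.4 kcal/mol at ωB97X-D/def2-SVP and 9.1 kcal/mol at ωB97M-V/def2-TZVP.

Now take three of these in turn, each against the level that produced the geometries. First, going from B3LYP-D3(BJ)/def2-SVP to B3LYP/6-31G(d)//B3LYP-D3(BJ)/def2-SVP, in electronic energy in the gas phase, moves the barrier, counted from the minimum at the reactant end of the path, by 0.4 kcal/mol, which counts as about the same. Second, going from B3LYP-D3(BJ)/def2-SVP to PBE0-D3(BJ)/def2-TZVP//B3LYP-D3(BJ)/def2-SVP, in electronic energy in the gas phase, raises the barrier, counted from the minimum at the reactant end of the path, by 1.2 kcal/mol. Third, going from B3LYP-D3(BJ)/def2-SVP to ωB97X-D/def2-SVP//B3LYP-D3(BJ)/def2-SVP, in electronic energy in the gas phase, raises the barrier, counted from the minimum at the reactant end of the path, by 1.5 kcal/mol.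

And where does the step lead? The ring closure has a reaction energy in electronic energy between the minima at the two ends of the path at B3LYP-D3(BJ)/def2-SVP in the gas phase that comes to -19.8 kcal/mol. It also has a reaction energy in electronic energy between the minima at the two ends of the path at ωB97M-V/def2-TZVP//B3LYP-D3(BJ)/def2-SVP in the gas phase that comes to -24.7 kcal/mol.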